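Look at the step as drawn: `C[CH:2](C)[S:6][S@:5](C1CC1)=[O:4]>>C[C:2](C)=[S:6].C1CC1[S:5][OH:4]`. On C2 you find two methyl groups and H2, and C2 is joined to S6. S6 is joined to S5, which carries a cyclopropyl group and the doubly bonded O4. What has to change? H2-C2 breaks, S6-S5 breaks and the new bond H2-O4 forms. C2-S6 rises to a double bond, and S5-O4 drops to a single bond. As drawn, from left to right, this step is a syn elimination of a thiosulfinate over five centres, giving a thiocarbonyl compound and a sulfenic acid. At the saddle point, H2, C2, S6, S5 and O4 form a ring of five atoms.

The saddle point and the minima on both sides were optimised at B3LYP-D3(BJ)/def2-SVP, and each other level you meet here is a single point on those geometries. How high is the barrier, and how far does the number differ from level to level? Here the level is B3LYP-D3(BJ)/def2-SVP in the gas phase, energies are told in electronic energy and a barrier is measured from the reactant at its lowest located minimum, save where something else is named. The calculation gives a barrier that comes to 18.6 kcal/mol in electronic energy above the reactant at its lowest located minimum at B3LYP-D3(BJ)/def2-SVP in the gas phase. What do the other levels give? Next comes a barrier that comes to 22.1 kcal/mol in electronic energy above the reactant at its lowest located minimum at B3LYP/6-31G(d)//B3LYP-D3(BJ)/def2-SVP in the gas phase. The third level brings a barrier that comes to 27.1 kcal/mol in electronic energy above the reactant at its lowest located minimum at B3LYP-D3(BJ)/def2-TZVP//B3LYP-D3(BJ)/def2-SVP in the gas phase. Then you meet a barrier that comes to 29.5 kcal/mol in electronic energy above the reactant at its lowest located minimum at M06-2X/def2-TZVP//B3LYP-D3(BJ)/def2-SVP in the gas phase. The series closes with a barrier that comes to 24.2 kcal/mol in electronic energy above the reactant at its lowest located minimum at ωB97X-D/6-311+G(d,p)//B3LYP-D3(BJ)/def2-SVP in the gas phase.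

Now the two products: what separates them from the reactant? You start from a reaction energy of 13.4 kcal/mol in electronic energy between the separate, relaxed molecules of the two sides at B3LYP-D3(BJ)/def2-SVP in the gas phase. Beside it stands a reaction energy of 6.8 kcal/mol in electronic energy between the separate, relaxed molecules of the two sides at B3LYP/6-31G(d)//B3LYP-D3(BJ)/def2-SVP in the gas phase. Next comes a reaction energy of 19.4 kcal/mol in electronic energy between the separate, relaxed molecules of the two sides at B3LYP-D3(BJ)/def2-TZVP//B3LYP-D3(BJ)/def2-SVP in the gas phase. Then you have a reaction energy of 16.4 kcal/mol in electronic energy between the separate, relaxed molecules of the two sides at M06-2X/def2-TZVP//B3LYP-D3(BJ)/def2-SVP in the gas phase. The last entry is a reaction energy of 7.0 kcal/mol in electronic energy between the separate, relaxed molecules of the two sides at ωB97X-D/6-311+G(d,p)//B3LYP-D3(BJ)/def2-SVP in the gas phase.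

Back to the barrier, and now set each level beside the one that produced the geometries, in the same order. From B3LYP-D3(BJ)/def2-SVP to B3LYP/6-31G(d)//B3LYP-D3(BJ)/def2-SVP the barrier, counted from the reactant at its lowest located minimum, rises by 3.5 kcal/mol; both barriers are in electronic energy in the gas phase. What about the next level? From B3LYP-D3(BJ)/def2-SVP to B3LYP-D3(BJ)/def2-TZVP//B3LYP-D3(BJ)/def2-SVP the barrier, counted from the reactant at its lowest located minimum, rises by 8.5 kcal/mol; both barriers are in electronic energy in the gas phase. And the one after it? From B3LYP-D3(BJ)/def2-SVP to M06-2X/def2-TZVP//B3LYP-D3(BJ)/def2-SVP the barrier, counted from the reactant at its lowest located minimum, rises by 10.9 kcal/mol; both barriers are in electronic energy in the gas phase. And the last? From B3LYP-D3(BJ)/def2-SVP to ωB97X-D/6-311+G(d,p)//B3LYP-D3(BJ)/def2-SVP the barrier, counted from the reactant at its lowest located minimum, rises by 5.6 kcal/mol; both barriers are in electronic energy in the gas phase.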